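Which bonds change in the step `C[CH:6](C)[C:1](=O)[CH:2]=[N+:5]=[N-:4]>>C[CH:6](C)[CH:2]=[C:1]=O.[N:5]#[N:4]`, and how high is its barrier? The step drawn here, read from left to right, is a Wolff rearrangement.

The bonds to be made and broken are these: C6-C2 forms, C6-C1 breaks and C2-N5 breaks, so one bond forms and two break in the same step. The reactant, `C[CH:6](C)[C:1](=O)[CH:2]=[N+:5]=[N-:4]`, is an open-chain diazo ketone and holds no ring. C1 is the carbonyl carbon: it carries the oxygen, and its two single bonds go to C2 and C6. C6 is the methine carbon of an isopropyl group; it bears one hydrogen and two methyl groups, and none of these three substituents changes in the drawn step. C2 bears one hydrogen and stands between C1 and the diazo group, joined to N5 by a double bond. N5 carries the formal positive charge and the terminal atom N4 the formal negative charge, with N5-N4 drawn as a double bond. The two formal charges cancel, and the reactant is neutral overall.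

The step has two products. The first, `C[CH:6](C)[CH:2]=[C:1]=O`, is a ketene: the new C6-C2 bond places the isopropyl group on C2, which now bears that group and its hydrogen, and C1-C2 rises to a double bond. C1 now bears C2 and the oxygen. The second, `[N:5]#[N:4]`, is dinitrogen, in which N5-N4 rises to a triple bond. Neither product carries a formal charge.

Barriers from the reactant at its lowest located minimum, in electronic energy, in the gas phase, on geometries optimised at B3LYP-D3(BJ)/def2-SVP. At B3LYP-D3(BJ)/def2-SVP this step's barrier is 42.4 kcal/mol, at ωB97M-V/def2-TZVP 33.9 kcal/mol: a move by -8.5 kcal/mol. Over 101 steps of the class, computed alike, that change has a median of -10.2 kcal/mol; its middle eight tenths run from -11.1 kcal/mol to -8.2 kcal/mol: this step lies inside that span. The barrier at B3LYP-D3(BJ)/def2-SVP with the class's median added came within 2.0 kcal/mol of the barrier at ωB97M-V/def2-TZVP in eight of ten or more of these steps: allow for as much on a next step of the class. This step's own sum, 32.2 kcal/mol, misses its barrier at ωB97M-V/def2-TZVP by 1.7 kcal/mol: within the allowance; without the median added the miss is 8.5 kcal/mol; this step is one of the 101 steps counted.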